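What happens to these two molecules, bond by bond, and what margin do I keep on a further step of the same class?

Start with the groups on the reacting atoms, in the reaction as drawn: `O=c1o[c:2](-c2ccccc2)[cH:9][cH:7][cH:1]1.CS[C:3]#[CH:5]>>CS[C:3]1=[CH:5][C@H:1]2C(=O)O[C@:2]1(c1ccccc1)[CH:9]=[CH:7]2`. As drawn, from left to right, this step is a Diels-Alder reaction of a 2-pyrone with an alkyne.

The molecule on the left is a pyrone, a six-membered ring of five carbons and one oxygen, with a carbonyl group on one of the ring carbons. C2 is bonded to the ring oxygen and carries a phenyl group. C1 carries a hydrogen and stands next to the carbonyl carbon. Between C2 and C1 lie C9 and C7, each with one hydrogen. C9-C2 and C1-C7 are the double bonds of the ring, and C7-C9 is a single bond. The partner is a terminal alkyne: C3 carries a methylthio group, and C5 carries a hydrogen.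

The product is `CS[C:3]1=[CH:5][C@@H:1]2[CH:7]=[CH:9][C@@:2]1(c1ccccc1)OC2=O`. Two bonds are new on this side, C1-C5 and C2-C3, and no bond breaks as drawn. C2 now has four neighbours: the ring oxygen, the phenyl group, C3 and C9. C1 has its hydrogen, the carbonyl carbon, C5 and C7. These two atoms are the bridgeheads of a bicycle with three bridges of two atoms each: C5 and C3, C7 and C9, the carbonyl carbon and the ring oxygen. C7-C9 rises to a double bond, while C1-C7 and C9-C2 each drop to a single bond. C5-C3, triple in the alkyne, is double in the product.

A reaction energy is the difference between the separate, relaxed molecules of the two sides; all energies are electronic energies in the gas phase; only the level of the energy changes: the geometries are those of B3LYP-D3(BJ)/def2-SVP. For this step the calculation gives a reaction energy of -34.6 kcal/mol at B3LYP-D3(BJ)/def2-SVP and of -38.1 kcal/mol at ωB97M-V/def2-TZVP, a shift of -3.5 kcal/mol. In this class, with 389 steps counted, the shift has its median at -2.1 kcal/mol; -3.2 kcal/mol to -1.2 kcal/mol holds eight of ten; this step, one of those counted, lies under that span. Given a further step of the class, the estimate of the reaction energy at ωB97M-V/def2-TZVP is the value at B3LYP-D3(BJ)/def2-SVP less 2.1 kcal/mol, with a margin of 1.1 kcal/mol, as far as that span reaches from the median; such a margin covers the move from one level to the other and says nothing of the error left at the second. On this step: -34.6 kcal/mol less 2.1 kcal/mol gives -36.7 kcal/mol; the value computed at ωB97M-V/def2-TZVP is -38.1 kcal/mol, a gap of 1.4 kcal/mol, outside the margin.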